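`CC(C)C[C@H:3]1[CH2:9][C@@H:6]2[CH:7]=[CH:4][C@H:8]1[CH:1]=[CH:10]2>>CC(C)C[CH:3]=[CH2:9].[cH:6]1[cH:7][cH:4][cH:8][cH:1][cH:10]1`

`O=C(C(F)(F)F)[C@@H:3]1[CH2:9][C@@H:6]2[CH:7]=[CH:4][C@H:8]1[CH:1]=[CH:10]2>>O=C(C(F)(F)F)[CH:3]=[CH2:9].[cH:6]1[cH:7][cH:4][cH:8][cH:1][cH:10]1`

The two reactions drawn here belong to one class: read from left to right, each is a retro-Diels-Alder loss of an alkene from a bicyclooctadiene to an arene.

The isobutyl member and the trifluoroacetyl member share one carbon skeleton, a bicyclooctadiene with C6 and C8 as its bridgehead atoms. Three bridges join these two atoms: C7 and C4, linked by a double bond; C10 and C1, linked by a double bond; and C9 and C3, linked by a single bond. C9 is a methylene carbon, and C3 carries one hydrogen and a substituent. In both reactions C6-C9 and C8-C3 break, and no bond forms between atoms that are unbonded in the reactant. C3-C9 rises to a double bond and becomes the alkene. The ring through C6, C7, C4, C8, C1 and C10 becomes benzene, the product common to both members. The one group that is changed stands on C3, so it is bonded directly to an atom of a breaking bond. In the isobutyl member a methylene carbon joins C3 to a carbon bearing two methyl groups. In the trifluoroacetyl member a carbonyl carbon joins C3 to a trifluoromethyl group. Each group stays on C3 in the alkene, with C9 as the methylene end of the double bond.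

No lower barrier is named where the two lie within 1.0 kcal/mol; the barriers are given at B3LYP-D3(BJ)/def2-SVP, in the gas phase, all of them; a barrier means, for both members, the height above the reactant at its lowest located minimum; the geometries come from B3LYP-D3(BJ)/def2-SVP for both kinds of energy, the harmonic frequencies from the same level; the free energies are for 298.15 K, each molecule taken as an ideal gas at 1 atm.

For the isobutyl member the barrier in electronic energy is 28.3 kcal/mol, for the trifluoroacetyl member it is 18.2 kcal/mol; the trifluoroacetyl member's is the lower by 10.1 kcal/mol.

In free energy, the isobutyl member has a barrier of 25.2 kcal/mol and the trifluoroacetyl member one of 16.0 kcal/mol; the gap is 9.2 kcal/mol, and the lower barrier is the trifluoroacetyl member's.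

Between electronic energy and free energy the two barriers move by -3.1 kcal/mol (the isobutyl member) and -2.2 kcal/mol (the trifluoroacetyl member): the gap (the trifluoroacetyl member's barrier less the isobutyl member's) goes from -10.1 kcal/mol to -9.2 kcal/mol and so moves by 0.9 kcal/mol.

Over 130 counted pairs, made of 110 reactions of this class, the sizes of the moves have these medians: 2.9 kcal/mol for a barrier, 0.2 kcal/mol for a gap; for eight of ten gaps the move is 0.6 kcal/mol or less; of the 61 pairs with a called gap in electronic energy the order is the same in free energy for 60, the other way round for none and too close to call for 1; this pair is one of those counted.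

With a further pair of the class in view, the gap in free energy is estimated as the gap in electronic energy, plus or minus 0.6 kcal/mol in eight cases of ten; a barrier by itself moves by 2.9 kcal/mol in the median, at least twice as far as a gap (0.2 kcal/mol); none of these numbers says how accurate the harmonic treatment is.

Here the gap moves by 0.9 kcal/mol, which is beyond the allowance of 0.6 kcal/mol; and the order stands: the lower barrier is the trifluoroacetyl member's in electronic energy and in free energy.

How often such an estimate holds was counted on some computed cases of the class; for further cases it may hold less often.

B3LYP-D3(BJ)/def2-SVP puts the electronic barriers too low: on the same geometries ωB97M-V/def2-TZVP gives 35.2 kcal/mol for the isobutyl member and 26.8 kcal/mol for the trifluoroacetyl member.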